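`Fc1cc[c:7]([N:2]=[N+:4]=[N-:6])[n:8]n1>>Fc1cc[c:7]2[n:2][n:4][n:6][n:8]2n1`

`c1cn[n:8][c:7]([N:2]=[N+:4]=[N-:6])c1>>c1cn[n:8]2[n:6][n:4][n:2][c:7]2c1`

The two reactions drawn here belong to one class: read from left to right, each is an azide-tetrazole ring closure.

One swap separates the two structures: the ring carbon that bears fluorine in the fluoro member bears hydrogen in the hydrogen member. Nothing else differs. Each reactant is a pyridazine, a six-membered ring of four carbons and two neighbouring nitrogens, with an azide group on one ring carbon. The labels run alike in both members. C7 is the ring carbon bearing the azide, and N8 is the ring nitrogen bonded to it. The azide chain runs N2, N4, N6, with N2 attached to C7, a formal plus charge on N4 and a formal minus charge on the terminal N6. One bond forms, N8-N6, and no bond breaks as drawn. C7-N2 gains double-bond character. The formal charges are gone from the drawn products. The fluorine of the fluoro member stands on the ring carbon opposite C7, and that carbon is bonded to the second ring nitrogen, the one attached to N8. This carbon is no reacting atom and has no reacting atom as a neighbour. Each product is a fused bicycle: a new five-membered tetrazole ring of four nitrogens and one carbon, joined to the pyridazine ring. The two rings share C7 and N8. The product of the fluoro member keeps its fluorine, and that of the hydrogen member keeps its hydrogen.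

Gaps of 1.0 kcal/mol or less are left uncalled; both members' barriers are counted from the reactant at its lowest located minimum; the numbers compared are electronic energies at B3LYP-D3(BJ)/def2-SVP; the energies in both media rest on the geometries optimised in the gas phase. In the gas phase the calculation gives 19.2 kcal/mol for the fluoro member and 18.2 kcal/mol for the hydrogen member: the two lie 1.0 kcal/mol apart, too close to call. The barriers in a conductor-like polarizable continuum model of acetonitrile are 19.4 kcal/mol for the fluoro member and 18.3 kcal/mol for the hydrogen member; the hydrogen member's is the lower by 1.1 kcal/mol. Between the gas phase and the conductor-like model of acetonitrile the two barriers move by +0.2 kcal/mol (the fluoro member) and +0.1 kcal/mol (the hydrogen member); the gap between the two, counted as the hydrogen member's barrier less the fluoro member's, changes from -1.0 kcal/mol to -1.1 kcal/mol, by 0.1 kcal/mol. Taking the counted pairs of the class together, 424 pairs of 368 reactions, the median size of a barrier's move is 1.0 kcal/mol, that of a gap's move 0.3 kcal/mol; 0.5 kcal/mol or less holds for eight of ten gaps; 82 of the pairs have a gap that is called in the gas phase: in the conductor-like model of acetonitrile the order is kept in 59 of these, turned round in none and too close to call in 23; this pair is one of those counted. With a further pair of the class in view, take the gap in the gas phase as the estimate of the gap in the conductor-like model of acetonitrile, usually to within 0.5 kcal/mol; a single barrier is another matter: its median move, 1.0 kcal/mol, is at least twice the gap's, 0.3 kcal/mol; none of these numbers says how accurate the continuum model is. The gap of this pair moves by 0.1 kcal/mol, which lies within the 0.5 kcal/mol of eight in ten; in the gas phase the two are too close to call; in the conductor-like model of acetonitrile the hydrogen member has the lower barrier.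

How often such an estimate holds was counted on some computed cases of the class; for further cases it may hold less often.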